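`CC(C)O/C=[C:3]1\[CH2:1][C:4](=O)[O:7]1>>CC(C)OC=[C:3]=[CH2:1].O=[C:4]=[O:7]`

`O=[C:4]1[CH2:1]/[C:3](=C\OC(F)(F)F)[O:7]1>>O=[C:4]=[O:7].FC(F)(F)OC=[C:3]=[CH2:1]`

The two reactions drawn here belong to one class: read from left to right, each is a loss of carbon dioxide from a 4-alkylidene beta-lactone to an allene.

Ring and bond changes are the same in the isopropoxy member and the trifluoromethoxy member. Each reactant holds a four-membered lactone ring with an exocyclic carbon-carbon double bond. The ring runs from the methylene carbon C1 to the carbonyl carbon C4, from C4 to the ring oxygen O7, from O7 to C3, and from C3 back to C1; the exocyclic double bond stands on C3. Two bonds break and no bond forms. C1-C4 breaks and O7-C3 breaks. C1-C3 rises to a double bond and C4-O7 rises to a double bond. C4, O7 and the carbonyl oxygen make up carbon dioxide, the product common to both reactions. The other product is an allene, with C3 as its central carbon and C1 as its methylene end. Its third carbon is the exocyclic carbon of the reactant, which bears one hydrogen and an ether oxygen. The one group changed stands on that carbon, next to the reacting atom C3: an isopropoxy group in the isopropoxy member, a trifluoromethoxy group in the trifluoromethoxy member. Each allene carries its member's group.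

Every barrier below is computed at B3LYP-D3(BJ)/def2-SVP in the gas phase; two barriers that lie 1.0 kcal/mol or less apart count as too close to call; both members' barriers are counted from the reactant at its lowest located minimum; the geometries come from B3LYP-D3(BJ)/def2-SVP for both kinds of energy, the harmonic frequencies from the same level; for the free energies every molecule counts as an ideal gas at 1 atm and 298.15 K. In electronic energy, the isopropoxy member has a barrier of 47.4 kcal/mol and the trifluoromethoxy member one of 52.3 kcal/mol; the isopropoxy member's is the lower by 4.9 kcal/mol. For the isopropoxy member the barrier in free energy is 44.4 kcal/mol, for the trifluoromethoxy member it is 48.8 kcal/mol; the gap is 4.4 kcal/mol, and the lower barrier is the isopropoxy member's. From electronic energy to free energy the isopropoxy member's barrier moves by -3.0 kcal/mol and the trifluoromethoxy member's by -3.5 kcal/mol; the trifluoromethoxy member's barrier less the isopropoxy member's makes a gap of +4.9 kcal/mol before the change and of +4.4 kcal/mol after, a move of 0.5 kcal/mol. With 59 pairs of 50 reactions of this class counted, a single barrier moves by a median of 4.0 kcal/mol, the gap of a pair by a median of 0.6 kcal/mol, signs left aside; eight of ten gaps stay within 0.8 kcal/mol; the order that is called in electronic energy, in 42 pairs, stands in free energy in 38, is turned round in none and is too close to call in 4; this pair is one of those counted. Where a further pair of the class comes in, the gap in free energy is usually found within 0.8 kcal/mol of the gap in electronic energy; the barriers themselves move at least twice as far: 4.0 kcal/mol in the median against 0.6 kcal/mol; what is counted is what the change of the kind of energy does to a pair's gap, not the error of the harmonic treatment. Here the gap moves by 0.5 kcal/mol, which is within the allowance of 0.8 kcal/mol; the isopropoxy member has the lower barrier in electronic energy and in free energy alike: the order holds.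

How often such an estimate holds was counted on some computed cases of the class; for further cases it may hold less often.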